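`C[C:3]1([N:2]=O)[CH2:4][CH:9]1N`

Which bonds have to be made and which broken? C4-N2 has to form, while C9-C4 and C3-N2 have to break, and you can read all three off the reaction as drawn: `C[C:3]1([N:2]=O)[CH2:4][CH:9]1N>>C/[C:3]([CH2:4][N:2]=O)=[CH:9]/N`. The steps of one class all share one pattern of changing bonds between the same elements; in this step a carbon-nitrogen bond forms, a carbon-carbon bond breaks, a carbon-nitrogen bond breaks and a carbon-carbon single bond becomes a double bond; the members are steps that start from one molecule, taken from two public data sets and computed anew. The sorting looks at the changing bonds and at which of them share an atom, at nothing beyond in the molecule; the members hold up to 10 non-hydrogen atoms.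

Now look at the reactant with me. You have a cyclopropane, and its three ring carbons are C3, C4 and C9. What sits on them? C3 carries a methyl group and a nitroso group, which is attached through its nitrogen, N2, and this carbon bears no hydrogen. C4 is the methylene corner of the ring, with two hydrogens. C9 carries one hydrogen and an amino group. Which atoms take part in the change? You need C3, N2, C4 and C9, and at the saddle point these reacting atoms form a ring of four atoms. And what is new in the product? It is an open-chain alkene: C3-C9 rises to a double bond, C3 now bears the methyl group and the methylene carbon C4, and C4 now bears the nitroso group.

Gas phase, electronic energies, barriers from the minimum at the reactant end of the path; the geometries come from B3LYP-D3(BJ)/def2-SVP. 57.2 kcal/mol at M06-2X/def2-TZVP, 56.0 kcal/mol at ωB97M-V/def2-TZVP: this step's barrier moves by -1.2 kcal/mol between the two. In its class, 419 steps computed alike, the same change comes to +0.1 kcal/mol in the median and to between -1.2 kcal/mol and +1.2 kcal/mol in eight of ten: this step lies at the lower edge of that span. The class's median move is small, +0.1 kcal/mol, so it is the allowance that counts; the barrier at ωB97M-V/def2-TZVP of a next step computed alike is estimated by its barrier at M06-2X/def2-TZVP with the class's median added, give or take 1.3 kcal/mol: it held in eight of ten or more of these steps. This step's own barriers, 57.2 kcal/mol at M06-2X/def2-TZVP and 56.0 kcal/mol at ωB97M-V/def2-TZVP, differ by 1.2 kcal/mol; with the median added the sum reads 57.3 kcal/mol and misses by 1.3 kcal/mol: within the allowance; for this one step adding the median widens the miss. This step is one of the 419 steps counted.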